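`C[CH2:8][OH:1].C/[N:7]=[CH:4]/C1OCCO1`

Which bonds change between the two sides of this step, and what sits at the atoms involved? The left side of the drawing carries a methyl group on C8 of the alcohol and another on N7 of the imine: `C[CH2:8][OH:1].C/[N:7]=[CH:4]/C1OCCO1>>C[CH:8]=[O:1].C[NH:7][CH2:4]C1OCCO1`. As drawn, from left to right, this step is an uncatalysed transfer of two hydrogens from an alcohol to an imine. The alcohol is ethanol: C8 holds its methyl group, O1, H8 and one further hydrogen, and O1 holds H1. The imine has a double bond between N7 and C4, and C4 holds one hydrogen and a ring carbon. That ring has five members, two of them oxygen atoms. The ring carbon on C4 stands between those two oxygens. On the right, ethanol has become acetaldehyde, where C8 holds the methyl group, one hydrogen and O1. The imine has become an amine: N7 holds its methyl group, the former H1 and C4, and C4 holds two hydrogens, the former H8 among them, and the ring carbon. H8 passes from C8 to C4: H8-C8 breaks and H8-C4 forms. H1 passes from O1 to N7: O1-H1 breaks and H1-N7 forms. C8-O1 rises to a double bond, and C4-N7 drops to a single bond. By reaction energy is meant the difference between the separate, relaxed molecules of the two sides; all energies are electronic energies in the gas phase; the two levels differ in how the energy is computed, not in the structures: the geometries are those of B3LYP-D3(BJ)/def2-SVP. For this step the calculation gives a reaction energy of -10.5 kcal/mol at B3LYP-D3(BJ)/def2-SVP and of -7.3 kcal/mol at B3LYP-D3(BJ)/def2-TZVP; that is a shift of +3.2 kcal/mol. For this class (168 counted steps), the median shift is +2.1 kcal/mol and eight of ten fall between +1.2 kcal/mol and +3.2 kcal/mol; this step, one of those counted, lies at the upper end of that span. On a further step of the class, the reaction energy at B3LYP-D3(BJ)/def2-TZVP is estimated as the one at B3LYP-D3(BJ)/def2-SVP plus 2.1 kcal/mol, with a margin of 1.1 kcal/mol, as far as that span reaches from the median; what the margin covers is the shift's spread among the counted steps, not the error of either level. This step by the rule: -10.5 kcal/mol plus 2.1 kcal/mol comes to -8.4 kcal/mol, against -7.3 kcal/mol at B3LYP-D3(BJ)/def2-TZVP; the two values lie 1.1 kcal/mol apart, inside the margin.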